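`COc1ccc(C[CH2:9][C:4](=O)[CH:2]=[N+:6]=[N-:5])cc1`

C9-C2 has to form, C9-C4 has to break and C2-N6 has to break, and the reaction these bonds belong to is this one: `COc1ccc(C[CH2:9][C:4](=O)[CH:2]=[N+:6]=[N-:5])cc1>>COc1ccc(C[CH2:9][CH:2]=[C:4]=O)cc1.[N:6]#[N:5]`. As drawn, from left to right, this step is a Wolff rearrangement.

Start with the reactant, the diazoketone `COc1ccc(C[CH2:9][C:4](=O)[CH:2]=[N+:6]=[N-:5])cc1`. Read from the left, it has a methoxy group on an aromatic ring, and para to that group a chain of two methylene carbons. The second of them is C9, which stands one methylene away from the ring, and C9 is bonded to the carbonyl carbon C4. C4 carries the carbonyl oxygen and no hydrogen, and its third neighbour is C2. C2 carries one hydrogen and the diazo group: it is bonded to N6, and N6 is bonded to the terminal nitrogen N5. As drawn, N6 has the formal plus charge and N5 the formal minus charge. At the reacting atoms, then, the molecule is a ketone carbon sitting between a methylene carbon and a diazo carbon.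

Now the bookkeeping, the way I would do it for any reaction scheme. One bond forms and two break. C9-C2 is the new bond: C9, with its two hydrogens and the rest of the chain, ends up on C2. C9-C4 breaks, and the carbonyl carbon parts from the chain. C2-N6 breaks, and N6 and N5 go off as dinitrogen, `[N:6]#[N:5]`. N6-N5, a double bond as drawn in the diazo group, is a triple bond in that small molecule. C4-C2 rises to a double bond.

The other product is the ketene `COc1ccc(C[CH2:9][CH:2]=[C:4]=O)cc1`. In the reactant the chain runs C9, C4, C2; in the ketene it runs C9, C2, C4, with the oxygen at the end. C4 now has two neighbours, C2 and the oxygen, with a double bond to each. C2 has three neighbours: C9, C4 and the hydrogen it carried in the reactant. Neither product has any formal charge as drawn. The methoxy group, the aromatic ring and the methylene next to the ring come through untouched, as none of their bonds is among those that change.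

Energies are electronic, at B3LYP-D3(BJ)/def2-SVP in the gas phase, counted from the minimum at the reactant end of the path; how far a bond has come means the share made of its change in Wiberg bond order between the path's two ends. 44.1 kcal/mol is the barrier, -24.3 kcal/mol the reaction energy. The saddle point in numbers: C9-C2 2.23 Å (bond order 0.18), C9-C4 1.60 Å (bond order 0.80) and C2-N6 2.17 Å (bond order 0.22). 40%: so far, on the mean, the three forming and breaking bonds have come at the saddle point; over 96 steps of the class, computed alike, the median is 40%, and the middle eight tenths run from 39% to 41%: this step lies at that median. Of these steps the half with a reaction energy of -23.2 kcal/mol or under has its saddle points at a median of 40%, the other half at 40%: within a point of each other: in this class the two halves do not part; this step is of the more downhill half. Beside two other classes computed alike, from the most downhill on, each with its median reaction energy and the median of how far the bonds have come at its saddle points: a ring closure of an N-acyl nitrile imine to a 1,3,4-oxadiazole, 44 steps: -31.9 kcal/mol, 16%; this step's class, 96 steps: -23.2 kcal/mol, 40%; a [2+2] cycloreversion of a beta-lactone to a ketene and a carbonyl compound, 164 steps: +25.2 kcal/mol, 62%. A next step of this step's class has one point to allow for around the class's median: eight of ten or more of its steps keep within that. On the same geometries the more reliable ωB97M-V/def2-TZVP gives this step a barrier of 34.2 kcal/mol and a reaction energy of -33.9 kcal/mol. At ωB97M-V/def2-TZVP the median reaction energy for this step's class would be about -33 kcal/mol in place of -23.2 kcal/mol. At ωB97M-V/def2-TZVP the median reaction energy for the ring closure of an N-acyl nitrile imine to a 1,3,4-oxadiazole would be about -41 kcal/mol in place of -31.9 kcal/mol.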